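Read the drawing first: `CC/[N:6]=[C:1](\C)[O:9][C:2](=O)c1ccccc1F>>CC[N:6]([C:1](C)=[O:9])[C:2](=O)c1ccccc1F`. On the left, N6 carries an ethyl group, C1 carries a methyl group, and O9 links C1 to C2. C2 is a carbonyl carbon on a benzene ring, and that ring has a fluorine on the carbon next to the one bearing C2.

The step drawn here, read from left to right, is a Mumm rearrangement.

What changes? N6-C2 forms and O9-C2 breaks. C1-O9 rises to a double bond, and C1-N6 drops to a single bond. On the right, you find N6 bonded to the ethyl group, C1 and C2, and C1 and C2 each carry a carbonyl oxygen.

What would you expect from the structures alone? The forecaster pictured the acyl group sliding across a ring of N6, C1, O9 and C2. The forecaster reasoned that closing this ring should raise the barrier. It also expected a weakly nucleophilic N6 and a conjugated carbonyl at C2 to raise it. The fluorine should make C2 more electrophilic and lower the barrier slightly. The forecaster assumed that a step with no solvent or catalyst should get no help with the charge separation at the transition state. As for the energy of the step, the forecaster reasoned that a stronger carbonyl bond should favour the product. It expected two carbonyls sharing the nitrogen lone pair to favour the product too. The step should therefore run downhill.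

So how high is the climb? For the numbers, here the level is ωB97M-V/def2-TZVP//B3LYP-D3(BJ)/def2-SVP in the gas phase, energies are told in electronic energy and a barrier is measured from the reactant at its lowest located minimum, save where something else is named. From that zero, the calculation finds a barrier of 20.0 kcal/mol at ωB97M-V/def2-TZVP//B3LYP-D3(BJ)/def2-SVP in the gas phase, in electronic energy, above the reactant at its lowest located minimum.

The blind forecast of 27.0 kcal/mol for the barrier in electronic energy above the reactant at its lowest located minimum at ωB97M-V/def2-TZVP//B3LYP-D3(BJ)/def2-SVP in the gas phase proved 7.0 kcal/mol too high.

Where else can you start the count? You can start from the path's own end, and that count comes to a barrier of 17.8 kcal/mol at ωB97M-V/def2-TZVP//B3LYP-D3(BJ)/def2-SVP in the gas phase, in electronic energy, above the minimum at the reactant end of the path.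

What happens if you keep the structures and change the method? One set of structures, the saddle point and the minima on both sides as optimised at B3LYP-D3(BJ)/def2-SVP, gives a barrier in electronic energy above the reactant at its lowest located minimum in the gas phase of 18.4 kcal/mol at B3LYP-D3(BJ)/def2-SVP, 18.9 kcal/mol at B3LYP-D3(BJ)/def2-TZVP, 22.1 kcal/mol at M06-2X/6-311+G(d,p), 23.1 kcal/mol at M06-2X/def2-TZVP and 20.0 kcal/mol at ωB97M-V/def2-TZVP.

Now set these beside the geometry's own level. With B3LYP-D3(BJ)/def2-SVP as the reference, B3LYP-D3(BJ)/def2-TZVP//B3LYP-D3(BJ)/def2-SVP moves the barrier, counted from the reactant at its lowest located minimum, by no more than 0.5 kcal/mol, in electronic energy in the gas phase: the two values count as about the same.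

Next comes one functional with two basis sets. With B3LYP-D3(BJ)/def2-SVP as the reference, M06-2X/6-311+G(d,p)//B3LYP-D3(BJ)/def2-SVP gives a barrier, counted from the reactant at its lowest located minimum, that is 3.7 kcal/mol higher, in electronic energy in the gas phase. With B3LYP-D3(BJ)/def2-SVP as the reference, M06-2X/def2-TZVP//B3LYP-D3(BJ)/def2-SVP gives a barrier, counted from the reactant at its lowest located minimum, that is 4.7 kcal/mol higher, in electronic energy in the gas phase.

And what does a continuum do? Take acetonitrile first. At B3LYP-D3(BJ)/def2-SVP, in electronic energy, a conductor-like polarizable continuum model of acetonitrile in place of the gas phase lowers the barrier, counted from the reactant at its lowest located minimum, by 1.2 kcal/mol. At B3LYP-D3(BJ)/def2-SVP, in electronic energy, the SMD (solvation model based on density) continuum model of acetonitrile in place of the gas phase lowers the barrier, counted from the reactant at its lowest located minimum, by 1.7 kcal/mol.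

Now turn to toluene. At B3LYP-D3(BJ)/def2-SVP, in electronic energy, a conductor-like polarizable continuum model of toluene in place of the gas phase moves the barrier, counted from the reactant at its lowest located minimum, by 0.6 kcal/mol: the two values count as about the same. At B3LYP-D3(BJ)/def2-SVP, in electronic energy, the SMD (solvation model based on density) continuum model of toluene in place of the gas phase lowers the barrier, counted from the reactant at its lowest located minimum, by 1.6 kcal/mol.

Where does the step lead? The step has a -18.0 kcal/mol reaction energy at ωB97M-V/def2-TZVP//B3LYP-D3(BJ)/def2-SVP in the gas phase, in electronic energy, between the minima at the two ends of the path. The path has a -20.1 kcal/mol reaction energy at B3LYP-D3(BJ)/def2-SVP in the gas phase, in electronic energy, between the minima at the two ends of the path. The step also has a -16.2 kcal/mol reaction energy at ωB97M-V/def2-TZVP//B3LYP-D3(BJ)/def2-SVP in the gas phase, in electronic energy, between the reactant and the product, each at its lowest located minimum.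

The blind forecast of -15.0 kcal/mol for the reaction energy in electronic energy between the reactant and the product, each at its lowest located minimum at ωB97M-V/def2-TZVP//B3LYP-D3(BJ)/def2-SVP in the gas phase proved 1.2 kcal/mol too high, which counts as a hit.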